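`F[C:5]1=[CH:2][C:6](=[O:3])[C:9](=[O:1])[O:4]1>>F[C:5]([CH:2]=[C:6]=[O:3])=[O:4].[C-:9]#[O+:1]`

`FC(F)[C:5]1=[CH:2][C:6](=[O:3])[C:9](=[O:1])[O:4]1>>FC(F)[C:5]([CH:2]=[C:6]=[O:3])=[O:4].[C-:9]#[O+:1]`

One class holds both reactions shown: taken from left to right as drawn, either one is a loss of carbon monoxide from a furan-2,3-dione to an alpha-oxoketene.

The single change between the two structures is the group on C5: a fluorine atom in the fluoro member, a difluoromethyl group in the difluoromethyl member. The left-hand side of each reaction is one molecule with a five-membered ring. Its ring atoms are C5, C2, C6, C9 and O4, and C6 and C9 carry the exocyclic oxygens O3 and O1. The right-hand side holds two molecules: an open chain running from O4 through C5, C2 and C6 to O3, and carbon monoxide, made up of C9 and O1. The bond changes are the same in both members. O4-C9 and C9-C6 are gone on the right-hand side, so the ring is open and C9 stands apart with O1. O4-C5 rises to a double bond, C6-C2 rises to a double bond, and C2-C5 drops to a single bond. C9-O1, drawn double on the left-hand side, is triple on the right-hand side, with formal charges on C9 and O1. In each member the changed group stands directly on C5, an atom whose bonds change, on both sides of the reaction.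

The same structures, those optimised at B3LYP-D3(BJ)/def2-SVP, are used at both levels; both reaction energies are defined alike: the difference between the separate, relaxed molecules of the two sides, with the left-hand side subtracted; the four reaction energies are electronic energies, computed for the gas phase; lower means further towards the negative; at 1.0 kcal/mol or less apart, two reaction energies are too close to call. The fluoro member has a reaction energy of -1.4 kcal/mol at M06-2X/def2-TZVP, the difluoromethyl member one of 10.0 kcal/mol: a difference of 11.4 kcal/mol, and the fluoro member lies lower. The fluoro member's reaction energy at ωB97M-V/def2-TZVP amounts to -2.0 kcal/mol, the difluoromethyl member's to 9.9 kcal/mol: the fluoro member is lower in reaction energy by 11.9 kcal/mol. On paper, the difluoromethyl member's reaction forwards and the fluoro member's backwards add up to an exchange, whose energy is the difluoromethyl member's reaction energy less the fluoro member's. The fluoro member's reaction energy shifts by -0.6 kcal/mol between M06-2X/def2-TZVP and ωB97M-V/def2-TZVP; the difluoromethyl member's shifts by -0.1 kcal/mol; the difference reads +11.4 kcal/mol at M06-2X/def2-TZVP and +11.9 kcal/mol at ωB97M-V/def2-TZVP and so changes by 0.5 kcal/mol. The count for this class covers 391 pairs built from 284 reactions: 0.2 kcal/mol is the median size of a difference's change, 0.7 kcal/mol that of a reaction energy's shift; in eight pairs out of ten the change is 0.8 kcal/mol or less; a lower member can be named at M06-2X/def2-TZVP in 229 pairs: at ωB97M-V/def2-TZVP the same member is lower in 212, the other in none, and the call is too close in 17; this pair is one of the pairs counted for the class. For a pair of the class that was not counted, take the difference at ωB97M-V/def2-TZVP to be its value at M06-2X/def2-TZVP: within 0.8 kcal/mol of that value eight times out of ten; the lower member stays the lower in 212 of 229 pairs that can be ranked; one reaction energy alone shifts by 0.7 kcal/mol in the median, at least double the 0.2 kcal/mol of a difference; the counts compare one setting with the other and give no verdict on either level. This pair: a change of 0.5 kcal/mol in the difference, within the 0.8 kcal/mol that covers eight pairs in ten; at M06-2X/def2-TZVP as at ωB97M-V/def2-TZVP, the lower reaction energy belongs to the fluoro member.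

How often such an estimate holds was counted on some computed cases of the class; for further cases it may hold less often.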